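Question: for `C[C:6]#[N+:4][CH2-:8].C[C:9]#[C:7]c1cc(F)cc(F)c1>>C[C:6]1=[N:4][CH2:8][C:9](C)=[C:7]1c1cc(F)cc(F)c1`, which bonds change, and what separates the barrier of this step at two kinds of calculation, in view of a next step of its class?

The bonds to be made are C6-C7 and C8-C9, and C7-C9 goes from a triple bond to a double bond. The step drawn here, read from left to right, is a 1,3-dipolar cycloaddition of a nitrile ylide to an alkyne. The nitrile ylide `[CH2-:8][N+:4]#[C:6]C` has a chain of C6, N4 and C8. C6 bears a methyl group and is triply bonded to N4, which carries a formal positive charge. N4 is singly bonded to C8, a methylene end with a formal negative charge. In the alkyne `C[C:9]#[C:7]c1cc(F)cc(F)c1`, C9 bears a methyl group and C7 bears a phenyl ring with two fluorine atoms, both meta to the ring carbon attached to C7. This alkyne has two different ends, so two orientations are open. In the one drawn, the methylene end C8 bonds to C9, the carbon with the methyl group, and C6 bonds to C7, the carbon with the aryl ring. In the product `C[C:6]1=[N:4][CH2:8][C:9](C)=[C:7]1c1cc(F)cc(F)c1`, the two new bonds close a five-membered ring of C6, C7, C9, C8 and N4, and the formal charges are gone. C6 now bears its methyl group and a double bond to N4, and C7 bears the aryl ring and the double bond to C9. C8 is a ring methylene between N4 and C9.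

On geometries from B3LYP-D3(BJ)/def2-SVP throughout: electronic energies in the gas phase, with barriers from the complex of the two partners. At M06-2X/def2-TZVP this step's barrier is 12.8 kcal/mol, at ωB97M-V/def2-TZVP 12.7 kcal/mol: a move by -0.1 kcal/mol. Among the 42 steps of its class computed alike the median move is -0.2 kcal/mol; between -0.5 kcal/mol and +0.3 kcal/mol lie eight of ten: this step lies inside that span. -0.2 kcal/mol: so small is the class's median move between M06-2X/def2-TZVP and ωB97M-V/def2-TZVP; for a next step of this class computed alike the allowance is what matters, 0.5 kcal/mol around the barrier at M06-2X/def2-TZVP with the median added; eight of ten or more of the counted steps lay inside. 0.1 kcal/mol is this step's miss with nothing added, 0.1 kcal/mol its miss with the median added (12.8 kcal/mol gives 12.6 kcal/mol, against 12.7 kcal/mol at ωB97M-V/def2-TZVP); the second is within the allowance. This step is itself among the 42 steps counted.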